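Notes to self on a blind forecast and how it compares with the calculation. The forecaster could see the drawn structures, the list of bonds that change, and what was being asked. It could see no computed number at all.

The reaction is `[H]/N=[C:6](\[NH:1][C:4]#N)[NH:8]N>>N#[C:4][NH:8]N.N=[C:6]=[NH:1]`. In the reactant `[H]/N=[C:6](\[NH:1][C:4]#N)[NH:8]N`, C6 carries three nitrogens: an imino nitrogen, N1 and N8. N1 bears the cyano carbon C4, and N8 bears an amino group. On the product side there are two molecules, `N#[C:4][NH:8]N` and `N=[C:6]=[NH:1]`. Setting the drawings side by side: N8-C4 forms, N1-C4 breaks, N8-C6 breaks, and N1-C6 rises to a double bond. The reacting atoms N1, C6, N8 and C4 form a ring of four atoms at the transition state.

Now the forecast. The forecaster reasoned that the lone pair on N8 would have to reach C4 inside that small ring, with poor alignment. It thought the cyano group would be partly bonded to two nitrogens at once. The forecaster judged C4 to be fairly electrophilic and the nitrogens to be good donors, and it thought that this should help. It argued that two sigma bonds would be lost against one made, so the step should be expensive and the barrier should be high. The forecaster concluded that the transition state should be central. It expected both N8-C4 and N8-C6 to be stretched at the transition state, and it expected N8-C6 to be slightly the longer of the two.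

The energies are electronic energies at B3LYP-D3/TZVP in the gas phase, each side as the set optimised it, each molecule on its own: the energies and the saddle point come from the RGD1 data set, which assigned the saddle point to this reaction with a trained classifier and reports no path followed from it at a DFT level. Ours are the bond orders (Wiberg, IAO basis) and the IAO charges, at B3LYP-D3(BJ)/def2-SVP on the set's geometries.

Geometry comes before energy. For the new bond, the optimised saddle point has N8-C4 measuring 1.49 Å at the transition state. On this distance: the forecast of 1.85 Å for N8-C4 was 0.36 Å too long. The other bond at N8 comes out with N8-C6 measuring 1.55 Å. The forecast of 1.95 Å for N8-C6 was 0.40 Å too long. For the third side of the ring I note that N1-C4 at the transition state, 1.85 Å, is longer than N8-C6, 1.55 Å.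

Next the bond orders, which tell how much of each bond is there. The saddle point shows an N8-C4 bond order of 0.86 at the transition state, an N1-C4 bond order of 0.44 and an N8-C6 bond order of 0.77. The bond that only changes its order has an N1-C6 bond order of 1.39. Turned into shares of change: N8-C4 has made 71% of its change in bond order, N1-C4 has made 60% of its change in bond order, and N8-C6 has made 34% of its change in bond order. Worth writing down separately: at the transition state, N8-C4 is further along than N8-C6, and at the transition state, N8-C6 is less advanced than N1-C4. Over the whole set, the three forming and breaking bonds have made 55% of their change in bond order on average at the transition state, alongside a synchronicity of 0.81 at the transition state. As for where the saddle point sits between the two sides, the blind forecast that the transition state would be central holds: the transition state is central.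

Finally the energies. Between the two sides the calculation gives a reaction energy that comes to 21.1 kcal/mol. For the back reaction there is a reverse barrier above the separate products that comes to 40.1 kcal/mol. In the forward direction the saddle point stands for a 61.1 kcal/mol barrier above the reactant. Against that number, the blind forecast of 42.0 kcal/mol for the barrier was 19.1 kcal/mol too low.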